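`CCC(=O)[N-:3][N+:8](C)=[CH2:4].c1csc([C:5]#[CH:2])c1`

Right. I read the structures before anything else. N3 carries the negative formal charge and is bonded to the carbonyl carbon of a propanoyl group. Its neighbour N8 carries the positive formal charge and a methyl group. N8 is double-bonded to C4, a methylene end with two hydrogens. So the left partner has three atoms in a row: N3, N8, C4. Now the other partner. C5 carries a thiophene ring, joined at the ring carbon next to sulfur. C2 is the terminal alkyne carbon and holds one hydrogen. C5 and C2 are joined by a triple bond. The step as drawn is `CCC(=O)[N-:3][N+:8](C)=[CH2:4].c1csc([C:5]#[CH:2])c1>>CCC(=O)[N:3]1[N:8](C)[CH2:4][CH:2]=[C:5]1c1cccs1`.

As drawn, from left to right, this step is a 1,3-dipolar cycloaddition of an azomethine imine to an alkyne.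

Now the bookkeeping. Two bonds form: C4-C2 and N3-C5. C4 meets C2, and N3 meets C5. I check the groups on the right side of the arrow. The thiophene ring stays on C5, which is now bonded to N3. The propanoyl group stays on N3. The methyl group stays on N8. C4-N8 drops to a single bond. C2-C5 is drawn triple on the left and double on the right. The formal charges on N3 and N8 are gone in the drawn product. The product holds a five-membered ring.

Now I set my terms. Barriers are counted from the complex of the two partners; unless something else is named they are given in electronic energy, in the gas phase, at B3LYP-D3(BJ)/def2-SVP. The bond orders are of Wiberg's kind, in the IAO basis.

I have one path to follow. Where does the transition state lie? The transition state comes at 24% of the stretch of the path in which the bonds change. How high is that point? The calculation gives a barrier of 10.5 kcal/mol in electronic energy above the complex of the two partners at B3LYP-D3(BJ)/def2-SVP in the gas phase. Beside it stands a barrier of 15.3 kcal/mol in electronic energy above the complex of the two partners at ωB97M-V/def2-TZVP//B3LYP-D3(BJ)/def2-SVP in the gas phase.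

Next I look at C4-C2 and N3-C5. At 25% of the stretch of the path in which the bonds change the electronic energy at B3LYP-D3(BJ)/def2-SVP in the gas phase is 10.6 kcal/mol above the complex of the two partners, with C4-C2 at 2.13 Å (bond order 0.36), N3-C5 at 2.64 Å (0.14). Which of these two bonds has come further at the transition state? At the transition state, N3-C5 is less advanced than C4-C2. How far have both come on average? The two forming bonds have made 23% of their change in bond order at the transition state, on average: by that measure (under 40% early, over 60% late) it is early; where it lies on the way, in per cent of the stretch, is another measure. The path runs in one stage.

Do C4-C2 and N3-C5 change together or one after the other? Along the path N3-C5 lags behind C4-C2. I pin that down for each bond. C4-C2 reaches half of its change at 32% of the stretch of the path in which the bonds change. N3-C5 reaches half of its change at 70% of that stretch.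

I stay with C4-C2 and N3-C5 for one more look. At 98% of the stretch of the path in which the bonds change the electronic energy at B3LYP-D3(BJ)/def2-SVP in the gas phase is 37.7 kcal/mol below the complex of the two partners, with C4-C2 at 1.52 Å (bond order 1.00), N3-C5 at 1.58 Å (0.93). At 98% of that stretch the path is not yet at its end: the energy there lies 15.6 kcal/mol above the minimum at the product end of the path. The step has a reaction energy in electronic energy between the minima at the two ends of the path at B3LYP-D3(BJ)/def2-SVP in the gas phase that comes to -53.3 kcal/mol.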